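The isopropyl member: `CC[C@@H:7](C(C)C)[C:9](=O)[N:8]=[N+:5]=[N-:4]>>CC[C@@H:7](C(C)C)[N:8]=[C:9]=O.[N:5]#[N:4]`. The (trimethylsilyl)methyl member: `CC[C@H:7](C[Si](C)(C)C)[C:9](=O)[N:8]=[N+:5]=[N-:4]>>CC[C@H:7](C[Si](C)(C)C)[N:8]=[C:9]=O.[N:5]#[N:4]`. One class holds both reactions shown: taken from left to right as drawn, either one is a Curtius rearrangement.

Common to the isopropyl member and the (trimethylsilyl)methyl member is the reacting core. On the left-hand side of each stands a single molecule, an acyl azide, in which C7 is bonded to the carbonyl carbon C9, C9 to N8, and N8 to N5, with N4 at the end of the azide chain. On the right-hand side of each stand two molecules: an isocyanate, in which C7 is bonded to N8 and N8 to C9, and dinitrogen, made up of N5 and N4. The right-hand side has a new bond, C7-N8, which forms. C7-C9 and N8-N5 are gone. Between atoms that remain joined, C9-N8 rises to a double bond and N5-N4 rises to a triple bond. The one group changed from one member to the other is the substituent on C7: isopropyl in the isopropyl member, (trimethylsilyl)methyl in the (trimethylsilyl)methyl member. On both sides it sits directly on C7, an atom whose bonds change. In the (trimethylsilyl)methyl member, a methylene carbon separates the silicon atom from C7.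

Right-hand side less left-hand side, taken between the separate, relaxed molecules of the two sides: that is either member's reaction energy; the same structures, optimised at B3LYP-D3(BJ)/def2-SVP, are used for both kinds of energy, and the harmonic frequencies come from that level; the four reaction energies are computed at B3LYP-D3(BJ)/def2-SVP for the gas phase; lower means further towards the negative; at 1.0 kcal/mol or less apart, two reaction energies are too close to call; the zero-point-corrected energy of a molecule is its electronic energy together with what its harmonic vibrations hold at absolute zero. The isopropyl member's reaction energy in electronic energy amounts to -45.5 kcal/mol, the (trimethylsilyl)methyl member's to -44.4 kcal/mol; the two differ by 1.1 kcal/mol, with the isopropyl member the lower. In the zero-point-corrected energy the reaction energy of the isopropyl member is -48.2 kcal/mol and that of the (trimethylsilyl)methyl member -47.0 kcal/mol; the isopropyl member's reaction energy is the lower of the two, by 1.2 kcal/mol. The (trimethylsilyl)methyl member's reaction energy less the isopropyl member's equals the energy of an exchange on paper, in which the (trimethylsilyl)methyl member's reaction runs forwards and the isopropyl member's backwards. On going from electronic energy to the zero-point-corrected energy the reaction energy of the isopropyl member shifts by -2.7 kcal/mol, the one of the (trimethylsilyl)methyl member by -2.6 kcal/mol; the difference reads +1.1 kcal/mol in electronic energy and +1.2 kcal/mol in the zero-point-corrected energy and so changes by 0.1 kcal/mol. Within the class (297 counted pairs from 203 reactions), by size, reaction energies shift by 2.6 kcal/mol in the median and differences change by 0.1 kcal/mol; eight in ten differences change by no more than 0.2 kcal/mol; of 148 pairs with a lower member in electronic energy, that member is still the lower in the zero-point-corrected energy in 138, the other one in none, and the call is too close in 10; that count includes this pair. If a further pair from the class is to be judged, take the difference in the zero-point-corrected energy to be its value in electronic energy: within 0.2 kcal/mol of that value eight times out of ten; the lower member stays the lower in 138 of 148 pairs that can be ranked; one reaction energy alone shifts by 2.6 kcal/mol in the median, at least double the 0.1 kcal/mol of a difference; the 0.2 kcal/mol reflects how the differences scatter, not how accurate the harmonic treatment is. This pair: a change of 0.1 kcal/mol in the difference, within the 0.2 kcal/mol that covers eight pairs in ten; and the isopropyl member keeps the lower reaction energy from electronic energy to the zero-point-corrected energy.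

How often such an estimate holds was counted on some computed cases of the class; for further cases it may hold less often.

On the same geometries the more reliable ωB97M-V/def2-TZVP gives electronic reaction energies of -54.4 kcal/mol for the isopropyl member and -53.4 kcal/mol for the (trimethylsilyl)methyl member.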